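Let us start with what the two paths share. Both begin from the same pair of molecules, `CCC[C:2]#[N+:9][S-:7]` and `C1CC1[CH:1]=[CH2:6]`, and in both the carbon, nitrogen and sulfur chain of the propyl-bearing molecule closes across the two alkene carbons. C1 is the alkene carbon that carries the cyclopropyl ring, and C6 is the methylene end. In either case C2-N9 drops to a double bond, C1-C6 drops to a single bond, and two new bonds form. Each product has a five-membered ring with sulfur and nitrogen side by side.

The fork lies in which end of the alkene meets which end of the chain. On the substituted carbon at carbon path, C2-C1 and S7-C6 form, as in `CCC[C:2]#[N+:9][S-:7].C1CC1[CH:1]=[CH2:6]>>CCC[C:2]1=[N:9][S:7][CH2:6][C@H:1]1C1CC1`, and the product is `CCC[C:2]1=[N:9][S:7][CH2:6][C@H:1]1C1CC1`. On the substituted carbon at sulfur path, C2-C6 and S7-C1 form, as in `CCC[C:2]#[N+:9][S-:7].C1CC1[CH:1]=[CH2:6]>>CCC[C:2]1=[N:9][S:7][C@@H:1](C2CC2)[CH2:6]1`, and the product is `CCC[C:2]1=[N:9][S:7][C@@H:1](C2CC2)[CH2:6]1`. The cyclopropyl-bearing carbon is bonded to C2 in one product and to S7 in the other.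

Before we follow any bond, a word on our yardstick: by bond order is meant the Wiberg bond order in the IAO basis, at B3LYP-D3(BJ)/def2-SVP. Two questions now stand on the board. How high is the barrier on each path, and which path has the lower one? And how far have the new bonds come when each path reaches its saddle point, and do they move in step?

We follow the substituted carbon at carbon path to its transition state. How far has each new bond come there? C2-C1 stands at 29% of its change in bond order at the transition state of the substituted carbon at carbon path, and S7-C6 stands at 28% of its change in bond order. Set side by side, C2-C1 and S7-C6 are about equally far along at the transition state of the substituted carbon at carbon path.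

Now the same walk along the other branch, where the bonds to watch are C2-C6 and S7-C1. C2-C6 stands at 31% of its change in bond order at the transition state of the substituted carbon at sulfur path, and S7-C1 stands at 23% of its change in bond order.

Energies come next, and we fix our convention here: what follows is electronic energy at ωB97M-V/def2-TZVP on geometries from B3LYP-D3(BJ)/def2-SVP in the gas phase wherever nothing else is named, with each barrier counted from the separated molecules. How high does each path go from that common zero? Going from the substituted carbon at carbon path to the substituted carbon at sulfur path lowers the barrier in electronic energy above the separated molecules at ωB97M-V/def2-TZVP//B3LYP-D3(BJ)/def2-SVP in the gas phase by 1.4 kcal/mol, from 11.1 kcal/mol to 9.7 kcal/mol. On these two barriers, the substituted carbon at sulfur path is favoured over the substituted carbon at carbon path, of the paths computed.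

What sets the two transition states apart? We take it one question at a time. Where along the path does each saddle point stand? The transition state is early in both paths. How much bond making has happened by then? The mean share of their change in bond order that the two forming bonds have made at the transition state of the substituted carbon at carbon path, 29%, and that at the transition state of the substituted carbon at sulfur path, 27%, are about the same. How evenly do the two forming bonds share that progress? The synchronicity at the transition state of the substituted carbon at carbon path, 0.99, is larger than that at the transition state of the substituted carbon at sulfur path, 0.85.

And what of the two products? The reaction energy in electronic energy between the separate, relaxed molecules of the two sides at ωB97M-V/def2-TZVP//B3LYP-D3(BJ)/def2-SVP in the gas phase on the substituted carbon at carbon path, -49.6 kcal/mol, and that on the substituted carbon at sulfur path, -50.3 kcal/mol, are about the same.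

One further pair of barriers goes on the board. The barrier in electronic energy above the separated molecules at B3LYP-D3(BJ)/def2-SVP in the gas phase on the substituted carbon at sulfur path, 4.2 kcal/mol, is lower than that on the substituted carbon at carbon path, 6.7 kcal/mol.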